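`CS[C:3]1=[CH:9][C@H:1]2[CH:11]=[CH:5][C@:7]1(C)[O:4][C:2]2=O`

The question is how the group on C7 of the two lactones `CS[C:3]1=[CH:9][C@H:1]2[CH:11]=[CH:5][C@:7]1(C)[O:4][C:2]2=O` (the methyl member) and `CO[C@:7]12[CH:5]=[CH:11][C@H:1]([C:2](=O)[O:4]1)[CH:9]=[C:3]2SC` (the methoxy member) acts on the barrier of their fragmentation. In both structures C7 carries the varied group and the lactone oxygen O4, C1 carries the lactone carbon C2, and a methylthio group sits on C3, next to C7. Two bonds break, C1-C2 and C7-O4. The bridge leaves as carbon dioxide, and the six ring carbons end as a benzene ring. The varied group stands on an atom whose bond to O4 breaks.

The forecaster reasoned that negative charge would drift toward O4 as C7-O4 stretched and that C7 would take on positive character. A group on C7 that could feed electron density into that carbon should stabilise the transition state directly. The forecaster expected the lone pairs of the methoxy group to do exactly this, and it expected only weak help from the methyl group. The forecaster expected the methoxy member to have the lower barrier, and it guessed a figure for the gap.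

The level is ωB97M-V/def2-TZVP//B3LYP-D3(BJ)/def2-SVP in the gas phase and the energies are given in electronic energy, unless something else is named; a barrier is counted from the reactant at its lowest located minimum. On the order of the two members, the blind forecast that the methoxy member would have the lower barrier holds: the barrier in electronic energy above the reactant at its lowest located minimum at ωB97M-V/def2-TZVP//B3LYP-D3(BJ)/def2-SVP in the gas phase for the methyl member, 19.0 kcal/mol, is higher than that for the methoxy member, 13.1 kcal/mol. The blind forecast of 4.0 kcal/mol for the gap by which the methoxy member would lie below the other, both barriers taken in electronic energy above the reactant at its lowest located minimum at ωB97M-V/def2-TZVP//B3LYP-D3(BJ)/def2-SVP in the gas phase, came out 1.9 kcal/mol too small, which counts as a hit. In the calculation, the barrier in electronic energy above the reactant at its lowest located minimum at ωB97M-V/def2-TZVP//B3LYP-D3(BJ)/def2-SVP in the gas phase of the methoxy member lies 5.9 kcal/mol below that of the methyl member.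

Now the two transition states. Charges are IAO charges and bond orders are Wiberg bond orders in the IAO basis, at B3LYP-D3(BJ)/def2-SVP. The varied group stands on C7. The bond to ask about next is C7-O4. Here the two members are about the same in the C7-O4 distance, the charge on C1 and the charge on C2, all at the transition state. At the other bridgehead stands C1-C2, where C1-C2 at the transition state of the methyl member, 1.73 Å, is longer than that bond at the transition state of the methoxy member, 1.67 Å. Within each member, at the transition state of the methyl member, C7-O4 is further along than C1-C2, and C7-O4 is further along than C1-C2 at the transition state of the methoxy member. The transition state is early in both members.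

Two charges on the reacting atoms remain. The charge on C7 at the transition state of the methyl member, 0.21 e, is more negative than that at the transition state of the methoxy member, 0.37 e, and the charge on O4 at the transition state of the methoxy member, -0.45 e, is more negative than that at the transition state of the methyl member, -0.42 e.

The products are `CSc1ccccc1C` or `COc1ccccc1SC`, each with carbon dioxide, and the reaction energy in electronic energy between the separate, relaxed molecules of the two sides at ωB97M-V/def2-TZVP//B3LYP-D3(BJ)/def2-SVP in the gas phase for the methyl member, -39.9 kcal/mol, and that for the methoxy member, -39.3 kcal/mol, are about the same. A second pair of barriers closes the comparison: the barrier in electronic energy above the reactant at its lowest located minimum at B3LYP-D3(BJ)/def2-SVP in the gas phase for the methoxy member, 8.9 kcal/mol, is lower than that for the methyl member, 14.0 kcal/mol.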